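`COC(=O)C[N+:8](=[CH2:4])[O-:6].c1cncc([C:3]#[CH:9])c1`

The nitrone `[CH2:4]=[N+:8]([O-:6])CC(=O)OC` carries a methylene end at C4, an oxygen at O6 and, on N8, a methylene group bearing the ester group. It meets a terminal alkyne with an aryl group on C3 and a hydrogen on C9: either `C#Cc1cccnc1` or `C#Cc1ccc(F)cc1`. For the 3-pyridyl member the reaction is drawn as `COC(=O)C[N+:8](=[CH2:4])[O-:6].c1cncc([C:3]#[CH:9])c1>>COC(=O)C[N:8]1[CH2:4][C:3](c2cccnc2)=[CH:9][O:6]1`. C4-C3 forms and O6-C9 forms, closing a ring of five atoms. The one change is the aryl group, 3-pyridyl in one member and 4-fluorophenyl in the other. It stands directly on C3, an atom that gains a bond.

What might that change do to the barrier? From these structures the forecaster judged the nitrone electron-rich. The forecaster reasoned that its filled orbital would feed the empty orbital of the alkyne. A more electron-withdrawing aryl group should then make the alkyne a better acceptor and bring the barrier down. The ring nitrogen of the 3-pyridyl group was thought to withdraw electron density and lower the ring's empty orbitals. In the forecaster's view the fluorine of the 4-fluorophenyl group would withdraw and donate in roughly equal measure. The forecaster concluded that the 3-pyridyl member would have the lower barrier, and it guessed the size of the gap between the two.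

The level is ωB97M-V/def2-TZVP//B3LYP-D3(BJ)/def2-SVP in the gas phase, the energies are given in electronic energy and a barrier is counted from the separated molecules, unless something else is named. For the two barriers, the blind forecast that the 3-pyridyl member would have the lower barrier holds: the barrier in electronic energy above the separated molecules at ωB97M-V/def2-TZVP//B3LYP-D3(BJ)/def2-SVP in the gas phase for the 3-pyridyl member, 10.6 kcal/mol, is lower than that for the 4-fluorophenyl member, 11.9 kcal/mol. The blind forecast of 1.2 kcal/mol for the gap by which the 3-pyridyl member would lie below the other, both barriers taken in electronic energy above the separated molecules at ωB97M-V/def2-TZVP//B3LYP-D3(BJ)/def2-SVP in the gas phase, came out 0.1 kcal/mol too small, which counts as a hit. Put member against member, the barrier in electronic energy above the separated molecules at ωB97M-V/def2-TZVP//B3LYP-D3(BJ)/def2-SVP in the gas phase of the 3-pyridyl member lies 1.3 kcal/mol below that of the 4-fluorophenyl member.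

What do the two transition states look like? By bond order is meant the Wiberg bond order in the IAO basis, by charge the IAO charge, at B3LYP-D3(BJ)/def2-SVP. The aryl group stands on C3. The bond to ask about is C4-C3, and then O6-C9 at the other alkyne carbon. At the transition state of the 4-fluorophenyl member, C4-C3 and O6-C9 are about equally far along, and at the transition state of the 3-pyridyl member, O6-C9 and C4-C3 are about equally far along.

Where on the path do these structures stand? In the calculation, the transition state is early in both members. Distances and charges at the reacting atoms come next: the two members are about the same in the C4-C3 distance, the O6-C9 distance, the charge on C4, the charge on O6, the charge on C3 and the charge on C9, all at the transition state.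

How does the step end? At the end stand the ring products, and for them the reaction energy in electronic energy between the separate, relaxed molecules of the two sides at ωB97M-V/def2-TZVP//B3LYP-D3(BJ)/def2-SVP in the gas phase for the 4-fluorophenyl member, -53.1 kcal/mol, and that for the 3-pyridyl member, -53.7 kcal/mol, are about the same.

A second pair of barriers stands beside these: the barrier in electronic energy above the separated molecules at B3LYP-D3(BJ)/def2-SVP in the gas phase for the 3-pyridyl member, 4.5 kcal/mol, is lower than that for the 4-fluorophenyl member, 6.1 kcal/mol.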